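What sits at the reacting atoms, as drawn: `C/[N:8]=[CH:9]/[CH:7]=[C:3](/c1c(F)c(F)c(F)c(F)c1F)[O:2][C:5](C)=O>>C[N:8](/[CH:9]=[CH:7]\[C:3](c1c(F)c(F)c(F)c(F)c1F)=[O:2])[C:5](C)=O`. As drawn, from left to right, this step is a 1,5-shift of an acyl group from oxygen to nitrogen.

The reactant is an open chain, O2, C3, C7, C9, N8, with the acetyl group on O2 at one end. N8 is an imine nitrogen: it carries a methyl group and is double-bonded to C9. C9 and C7 each carry one hydrogen and are joined by a single bond. C7 is double-bonded to C3, and C3 carries the pentafluorophenyl ring as well as O2. C5 is the acetyl carbon: it bears a methyl group and a carbonyl oxygen, and its single bond to O2 makes O2 an ester oxygen. Across the C7-C3 double bond, as drawn, C9 and O2 stand cis. Across the N8-C9 double bond, the methyl group and C7 stand trans.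

Six bonds change. N8-C5 forms and O2-C5 breaks. The other four change order along the chain: C9-C7 rises to a double bond, C3-O2 rises to a double bond, N8-C9 drops to a single bond, and C7-C3 drops to a single bond. The pentafluorophenyl ring, the methyl group on N8 and the methyl group on C5 are drawn the same on both sides.

New in the product: N8 bears the acetyl group and is an amide nitrogen, O2 is a ketone oxygen on C3, and the new C9-C7 double bond has N8 and C3 cis.

Both barriers are electronic energies in the gas phase, counted from the reactant at its lowest located minimum, on geometries from B3LYP-D3(BJ)/def2-SVP. From B3LYP-D3(BJ)/def2-SVP to B3LYP-D3(BJ)/def2-TZVP this step's barrier goes from 10.9 kcal/mol to 12.3 kcal/mol: by +1.4 kcal/mol. Of its class 64 steps are computed alike: for them that move has a median of +1.7 kcal/mol, and eight of ten lie between +0.7 kcal/mol and +2.5 kcal/mol: this step lies inside that span. In eight of ten or more of these steps the class's median, added to the barrier at B3LYP-D3(BJ)/def2-SVP, gave the barrier at B3LYP-D3(BJ)/def2-TZVP to within 1.0 kcal/mol: on a next step of the class computed alike allow for that much. Tried on this step: 12.6 kcal/mol expected, 12.3 kcal/mol found at B3LYP-D3(BJ)/def2-TZVP: off by 0.3 kcal/mol, inside the allowance.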